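`Cc1cc[c:3]([C@H:7]2[CH2:4][N:9]([C:2](c3ccc(N4C(=O)[C@H]5CC=CC[C@H]5C4=O)cc3)=[O:8])[CH2:5][CH2:1][O:6]2)cc1C`

A: A dimethylphenyl ring hangs on C7 and a benzoyl carbonyl, C2, hangs on N9, with an imide at the far end of that benzoyl group. Here is the whole molecule: `Cc1cc[c:3]([C@H:7]2[CH2:4][N:9]([C:2](c3ccc(N4C(=O)[C@H]5CC=CC[C@H]5C4=O)cc3)=[O:8])[CH2:5][CH2:1][O:6]2)cc1C`

B: The moving part is the ring C7-C4-N9-C5-C1-O6, which holds N9 opposite O6 and places C7 between O6 and C4. The step is a morpholine ring moving out of its chair.

A: Which way does the aryl group on C7 point at the outset?

B: C3 on C7 is axial in the starting chair. The path starts from this chair, which need not be the lower one.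

A: Where do the figures come from?

B: The neural network potential OrbMol v2 produced energies and coordinates.

A: Before any of that, a forecaster saw only the drawing and the motion.

B: The forecaster saw the aryl group axial on C7 and reckoned the start already somewhat strained, lying above the equatorial chair. That group faced only an axial hydrogen on C1, because N9 was flattened by the amide and O6 carried no hydrogens, and the forecaster took this as a limited store of strain for the motion to release. The amide held C4, N9, C5 and C2 nearly planar, and the partly flattened ring seemed likely to reach a half-chair-like transition state a little cheaper than in cyclohexane, with the short carbon-oxygen bonds and easy torsions around O6 helping further. The path was pictured as running through an envelope-like geometry, with C7 or C1 moving, to a twist-boat carrying the aryl group pseudo-equatorial. The amide was to stay planar, the benzoyl and imide portions were counted as spectators, and the aryl group was allowed a little rotation away from C4 and O6. Starting from a plain morpholine amide twist-boat, the forecaster subtracted the relief of axial strain to place the end, and set the barrier below that of cyclohexane.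

A: Now the calculation.

B: The potential mimics ωB97M-V in def2-TZVPD.

A: What did the ring do along the path?

B: A chair lies at the start and a boat-like form at the end. In the chair the ring's puckering amplitude is 0.54 Å, at the top 0.56 Å, in the boat-like form 0.74 Å.

A: And the bond from N9 to C2?

B: At the top the tilt about N9-C2, counted from flat, comes to about 30°. The guess that the amide would stay planar did not hold there.

A: What about the energies?

B: Barriers count from the starting minimum, in gas-phase electronic energy. The ring crosses a barrier of 6.6 kcal/mol. The barrier rests on one starting conformer. The step ends 1.4 kcal/mol above its start. From there the ring faces a barrier of 5.2 kcal/mol for the way back.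

A: How did the forecast fare?

B: The guess for the barrier, 8.5 kcal/mol, ended up 1.9 kcal/mol too high. On end minus start the forecaster offered 3.5 kcal/mol, which is 2.1 kcal/mol too high.

A: What remains open?

B: Other ways out of this chair, and the other chair, were not computed.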